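At the reactant end of the path, before any bond has started to change, the molecule is an allylic cyanate, `N#COC/C=C/c1cccc(Cl)c1`. The step as drawn, with its reacting atoms labelled, is `Clc1cccc(/[CH:3]=[CH:5]/[CH2:8][O:1][C:6]#[N:7])c1>>Clc1cccc([C@@H:3]([N:7]=[C:6]=[O:1])[CH:5]=[CH2:8])c1`. The step drawn here, read from left to right, is a [3,3]-sigmatropic rearrangement of an allylic cyanate or thiocyanate to an isocyanate or isothiocyanate.

Read from the aryl end, the reactant holds a chain of six reacting atoms. C3 carries the aryl ring and one hydrogen, and a double bond joins it to C5, which carries one hydrogen. A single bond joins C5 to the methylene carbon C8, and C8 is bonded to O1. O1 is bonded to C6, and a triple bond joins C6 to N7, a nitrogen with no other substituent. The double bond C3-C5 is drawn trans, with the aryl ring on C3 and C8 on C5 on opposite sides of it. The aryl ring bears one chlorine, meta to the ring carbon attached to C3; the chlorine stands on none of the reacting atoms and on no atom next to them.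

The product is the isocyanate `[CH2:8]=[CH:5][C@H:3]([N:7]=[C:6]=[O:1])c1cccc(Cl)c1`. Between the labelled atoms one bond forms and one breaks: N7-C3 forms, and O1-C8 breaks. The other four bonds of the chain change their order. C5-C3 drops to a single bond, C8-C5 rises to a double bond, C6-O1 rises to a double bond, and N7-C6 goes from the triple bond of the reactant to a double bond. The allyl unit is attached to the cyanate unit through C8 and O1 in the reactant, and through C3 and N7 in the product.

The two carbons at the ends of the allyl unit differ as drawn. C8, which loses the oxygen, carries two hydrogens and no other group. C3, which receives the nitrogen, carries the aryl ring and one hydrogen. In the product C3 is bonded to four different groups, the aryl ring, one hydrogen, N7 and C5, and the structure is drawn with one configuration at that centre. C5 and C8 are there a vinyl group on C3, and N7, C6 and O1 are the isocyanate group. In the calculation the reacting atoms C3, C5, C8, O1, C6 and N7 form a ring of six atoms at the saddle point.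

A bond's progress is the share made of its change in Wiberg bond order from end to end of the path; the energies, electronic, in the gas phase, at B3LYP-D3(BJ)/def2-SVP, count from the minimum at the reactant end of the path. The step has a barrier of 13.3 kcal/mol and a reaction energy of -25.8 kcal/mol. The saddle point in numbers: N7-C3 2.50 Å (bond order 0.15) and O1-C8 2.09 Å (bond order 0.30). On the mean the two forming and breaking bonds have come 40% of their way at the saddle point; the 162 steps of its class computed alike show a median of 38%, eight of ten between 34% and 41%: this step lies at the upper edge of that span, within a point of its end. These steps split at their median reaction energy, -29.8 kcal/mol: the more downhill half has its saddle points at a median of 36%, the other half at 40%: in this class the bonds have come less far at the saddle points of the more downhill steps; this step is of the less downhill half. Three classes, computed alike and ordered by their median reaction energies, each with that median and, behind it, the median of how far the bonds have come at its saddle points: 67 steps of the kind an allylboration of an aldehyde: -36.4 kcal/mol, 38%; this step's own class, 162 steps: -29.8 kcal/mol, 38%; 284 steps of the kind a four-electron ring opening of a 1-azetine: -6.2 kcal/mol, 46%. Eight of ten or more of the steps of this step's class keep within 4 points of its median; allow for as much on a next step of the class; less far the more downhill that next step is.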